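The step under examination is this one: `COc1ccc(COc2ccc3c(c2)OC[C:8]3=[O:6])cc1.[FeH2:5]<-1<-2(<-[C-]#[O+])<-[NH:7](CC[P:3]1(C(C)C)C(C)C)CC[P:1]2(C(C)C)C(C)C>>COc1ccc(COc2ccc3c(c2)OC[C@H:8]3[O-:6])cc1.[FeH+:5]<-1<-2(<-[C-]#[O+])<-[P:1](C(C)C)(CC[NH:7]1CC[P:3]2(C(C)C)C(C)C)C(C)C`

Read the organic partner from its methoxy end. The methoxy group sits on a benzene ring, and a methylene on that ring leads through an ether oxygen to a second benzene ring. This second ring is fused to a five-membered ring, which holds a ring oxygen, a methylene and the ketone carbon C8, and C8 bears O6. Beyond the ketone stands the metal, Fe5, which holds the hydrides H5a and H5b. In the starting complex Fe5 carries carbon monoxide and an amine pincer with two diisopropylphosphino arms. The central nitrogen of that ligand, N7, bears H7. In the drawing an arrow marks a bond for which the ligand gives both electrons. What happens here is the shift of a hydride from a pincer complex of iron to a carbonyl group, as far as the ion pair. At the start the two molecules lie together as one complex. This is a single step of the cycle, from a complex taken as formed. As the drawing has it, C8-H5a forms while Fe5-H5a breaks. Energies and coordinates were produced by OrbMol v2, a neural network potential. All three points were computed with paired spins, as a singlet.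

The forecaster had the drawing, the kind of step, the method and a note on the starting form, and no number. The forecaster took the iron for a neutral, electron-rich centre and supposed that the two hydrides sat opposite each other, each loosening the other's hold on the metal. It judged that the phosphines and the remaining hydride outweighed the pull of the carbon monoxide, leaving H5a strongly hydridic and ready to leave. In the ketone it weighed the ring oxygen ortho to the carbonyl, which tempered C8 somewhat, against the mild pull of the oxygen-bearing methylene beside C8, and it treated the benzyl ether tail as a spectator. It gave the key role to H7, which stayed on nitrogen while it hydrogen-bonded to O6 as charge built, and it pictured a concerted-looking outer-sphere path over a low saddle. That contact and the Coulomb attraction, it reasoned, offset most of the cost of separating charge and of leaving an open site on iron, even in the gas phase. The forecaster therefore judged the step mildly uphill, close to thermoneutral. It placed the saddle central to slightly late, with Fe5-H5a stretched and C8-H5a still long.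

What does the calculation give for the hydrogen in transit? C8-H5a measures 1.57 Å at the top, and Fe5-H5a comes to 1.64 Å at the top. The guess for C8-H5a in the transition state, 1.62 Å, turned out 0.05 Å too long, and for Fe5-H5a at the saddle the forecast came to 1.67 Å, 0.03 Å too long. What happens around the nitrogen and the oxygen at that point? At the top O6···H7 reads 1.86 Å, and N7-H7 is 1.03 Å at the top. At the top O6-C8 is 1.25 Å. The metal's remaining contacts complete the picture. Fe5-H5b measures 1.54 Å at the top, and at the top Fe5-N7 measures 2.07 Å. At the top Fe5-P3 comes to 2.21 Å, and Fe5-P1 comes to 2.19 Å at the top. The step ends at an ion pair, in which O6 is held by H7 on N7, and at the end H5a still bridges to Fe5, although the drawing gives no bond. Bond lengths at the start and the end are left out, as too few were checked.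

The energies come next. OrbMol v2 aims to copy ωB97M-V/def2-TZVPD; a small network taught at this level on like steps corrected the electronic energies. Electronic energies include no zero-point energy, while a hydrogen moves in this step. Gas-phase electronic energy is meant, measured from the first minimum. The hydride transfer demands a climb of 9.4 kcal/mol to the saddle point. The barrier counts from one conformer and arrangement of the partners, and a lower one may exist. For the barrier the forecast stood at 10.0 kcal/mol, 0.6 kcal/mol too high. Where does the finish lie? The end lies 7.0 kcal/mol above the start. The guess for the end minus the start, 3.0 kcal/mol, came out 4.0 kcal/mol too low. One barrier of the step, forward or back, is near the method's error.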